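The forecaster's first thought on seeing `Clc1ccc[n:8]c1.FC(F)(F)[C:7](=[O:3])[O:5][OH:1]>>Clc1ccc[n+:8]([O-:1])c1.FC(F)(F)[C:7]([OH:3])=[O:5]` was that the lone pair on N8 should attack O1 along the axis of the O1-O5 bond. The step drawn here, read from left to right, is an oxidation of a pyridine at nitrogen to its N-oxide by a peracid. Partner A is `Clc1ccc[n:8]c1`, which bears N8, and partner B is `[O:3]=[C:7]([O:5][OH:1])C(F)(F)F`, which bears O1, H1, O3, O5 and C7.

Start with what the drawing gives. In partner B, O1 carries H1 and is joined to O5, and O5 is joined to C7. The same carbon carries O3 as its carbonyl oxygen and also the trifluoromethyl group. On the product side, N8 carries O1 and H1 has moved to O3. So the bonds N8-O1 and H1-O3 form, while O1-H1 and O1-O5 break. O5-C7 rises to a double bond and C7-O3 drops to a single bond.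

The forecaster reasoned that the nitrogen would push electron density into the antibonding orbital of the peroxide bond. The trifluoromethyl group should make O5 a far better leaving group than an alkyl peracid would provide. That same group should make O3 a weaker base, so the proton was expected to move at a late point. The forecaster pictured H1 still sitting on O1 at the transition state, with only a slight loosening toward O3. The chlorine on the ring was expected to pull on the ring by induction and to make N8 a poorer nucleophile. That effect should raise the barrier, but the strongly activated peracid should keep it in check. The forecaster expected a central transition state because the leaving group looked so good and the nitrogen looked a reasonably strong nucleophile. N8-O1 would be partly formed at that point, and the peroxide bond would be well stretched. The forecaster judged the oxidant a strong one, and it thought that the complex placed the partners well. From those two points it inferred a figure for the barrier above the complex.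

Now the structure itself. The calculation locates a saddle point with a single imaginary frequency of 338i cm-1. The new bond to the ring comes first, and the optimised structure has N8-O1 at 1.84 Å at the transition state. The forecast of 1.98 Å for N8-O1 was 0.14 Å too long, which counts as a hit.

Turn to the proton. Partner B opens the path with O1-H1 at 1.01 Å at the reactant end of the path. At the saddle point there is O1-H1 at 1.00 Å at the transition state. The forecast of 1.02 Å for O1-H1 was 0.02 Å too long, which counts as a hit. Across the molecule, the proton's destination is still some way off: H1-O3 at the transition state, 1.71 Å, is longer than O1-H1, 1.00 Å. The peroxide link opens the path with O1-O5 at 1.43 Å at the reactant end of the path and stands at O1-O5 at 1.86 Å at the transition state at the saddle point. The other end of the path has N8-O1 at 1.29 Å at the product end of the path and H1-O3 at 1.02 Å.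

Lengths tell where the atoms stand, and the next question is how much bonding each pair shares. Here bond orders are Wiberg bond orders in the IAO basis, at B3LYP-D3(BJ)/def2-SVP. At the saddle point the calculation has a bond order of 0.46 for N8-O1 at the transition state, a bond order of 0.47 for O1-O5 and a bond order of 0.73 for O1-H1. The carbon end of the peracid shows a bond order of 1.37 for O5-C7 and a bond order of 1.59 for C7-O3. How far has each bond come? O1-O5 has covered 51% of the way to its product bond order, and N8-O1 has covered 34% of the way to its product bond order. H1-O3 has covered 19% of the way to its product bond order, and O1-H1 has covered -9% of the way to its product bond order. The four forming and breaking bonds have made 24% of their change in bond order on average. The blind forecast that the transition state would be central does not hold: the transition state is early.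

The motion across the saddle point tells the same kind of thing in another way: of the stretching of the four forming and breaking bonds in the imaginary mode, O1-O5 makes up 50%, and of the stretching of the four forming and breaking bonds in the imaginary mode, N8-O1 makes up 45%. As for the sequence, along the path O1-O5 changes before N8-O1. Along the path H1-O3 and O1-H1 change together. Along the path the bonds change in one stage.

Orbitals next. Partner A brings the HOMO of partner A at -7.2 eV at B3LYP-D3(BJ)/def2-SVP, and partner B brings the LUMO of partner B at -1.7 eV at B3LYP-D3(BJ)/def2-SVP. The gap from the HOMO of partner B to the LUMO of partner A at B3LYP-D3(BJ)/def2-SVP, 7.5 eV, is larger than the gap from the HOMO of partner A to the LUMO of partner B at B3LYP-D3(BJ)/def2-SVP, 5.5 eV.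

Then the energy, and the convention for it: unless something else is named, an energy here is an electronic energy at PBE0-D3(BJ)/def2-TZVP on geometries from B3LYP-D3(BJ)/def2-SVP in the gas phase and a barrier is counted from the complex of the two partners. What does it cost to bend the two molecules into their saddle-point shapes? The electronic distortion energy of partner A at B3LYP-D3(BJ)/def2-SVP in the gas phase, 1.2 kcal/mol, is smaller than that of partner B, 28.3 kcal/mol. Set against that cost is an electronic interaction energy of -23.7 kcal/mol between the two distorted partners at the transition state at B3LYP-D3(BJ)/def2-SVP in the gas phase. The climb from the separated molecules comes out as a 5.8 kcal/mol barrier above the separated molecules, in electronic energy at B3LYP-D3(BJ)/def2-SVP in the gas phase. The climb from the complex comes out as a 22.2 kcal/mol barrier above the complex of the two partners, in electronic energy at B3LYP-D3(BJ)/def2-SVP in the gas phase. Keep basis-set superposition in mind: with a double-zeta basis, partners that sit close use each other's basis functions, so the complex and the saddle point both come out a few kcal/mol too low relative to the separated molecules.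

Now put a medium around the molecules. The barrier, counted from the separated molecules, falls by 3.3 kcal/mol on the way from the gas phase into the SMD (solvation model based on density) continuum model of toluene, at B3LYP-D3(BJ)/def2-SVP, in electronic energy. The barrier, counted from the separated molecules, falls by 5.4 kcal/mol on the way from the gas phase into the SMD (solvation model based on density) continuum model of acetonitrile, at B3LYP-D3(BJ)/def2-SVP, in electronic energy.

Back in the gas phase, the whole step has a reaction energy of -33.2 kcal/mol between the minima at the two ends of the path, in electronic energy at PBE0-D3(BJ)/def2-TZVP//B3LYP-D3(BJ)/def2-SVP in the gas phase. For the climb itself, one more functional gives a 27.1 kcal/mol barrier above the complex of the two partners, in electronic energy at ωB97X-D/def2-TZVP//B3LYP-D3(BJ)/def2-SVP in the gas phase. The figure that this account counts from is a 22.8 kcal/mol barrier above the complex of the two partners, in electronic energy at PBE0-D3(BJ)/def2-TZVP//B3LYP-D3(BJ)/def2-SVP in the gas phase. The blind forecast of 14.0 kcal/mol for the barrier in electronic energy above the complex of the two partners at PBE0-D3(BJ)/def2-TZVP//B3LYP-D3(BJ)/def2-SVP in the gas phase was 8.8 kcal/mol too low.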